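`COC(OC)[C:7]1=[CH:4][CH2:9][N:5]=[N:6][CH2:8]1`

A: C7 carries the dimethoxymethyl group, C4 carries one hydrogen, and C8 and C9 are methylene carbons. C8 is bonded to N6 and C9 to N5, and the two nitrogens are joined by a double bond. The reactant `COC(OC)[C:7]1=[CH:4][CH2:9][N:5]=[N:6][CH2:8]1` is a six-membered ring with a second double bond between C7 and C4.

B: Which bonds have to change to reach the products?

A: C9-N5 and C8-N6 break. C9-C4 and C7-C8 rise to double bonds, and C4-C7 drops to a single bond. N5 and N6 leave as dinitrogen, and what remains is the diene `[CH2:9]=[CH:4][C:7](=[CH2:8])C(OC)OC`, with the dimethoxymethyl group still on C7.

B: What would one expect from these structures alone? One event, or two?

A: The forecaster reasoned that both carbon-nitrogen bonds would break in one stage through a single transition state. It argued that breaking only one bond would leave a high-energy diradical with no trap.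

B: And where would that transition state lie?

A: The forecaster argued that the strong triple bond of dinitrogen and the conjugation of the new diene should make the step strongly exothermic. That should place the transition state early, close to the reactant. The barrier would then stand below what an all-carbon ring would need for the same fragmentation.

B: The ring is unsymmetrical, though. C8 stands next to the substituted C7, and C9 stands next to C4. Would that sort the two bonds?

A: The forecaster reasoned that the oxygens of the dimethoxymethyl group should stabilise C7 and C8 as C8-N6 stretched, which is probably mistaken, since a saturated carbon keeps those oxygens out of conjugation with C7 and C8. The forecaster concluded that C8-N6 would lengthen slightly ahead of C9-N5.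

B: Then let us walk the path. What are the conventions for the numbers?

A: Unless something else is named, an energy here is an electronic energy at B3LYP-D3(BJ)/def2-SVP in the gas phase, and a barrier is counted from the minimum at the reactant end of the path. For the bonds, the charges are IAO charges and the bond orders are of Wiberg's kind, in the IAO basis.

B: Start with the two carbon-nitrogen bonds on the way up. Where do they stand?

A: In the calculation, 26% into the stretch of the path in which the bonds change, the electronic energy at B3LYP-D3(BJ)/def2-SVP in the gas phase stands at 9.1 kcal/mol above the minimum at the reactant end of the path; C9-N5 is 1.84 Å long (bond order 0.60), C8-N6 is 1.79 Å long (0.62).

B: How high is the top of the path?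

A: The calculation gives a barrier in electronic energy above the minimum at the reactant end of the path at B3LYP-D3(BJ)/def2-SVP in the gas phase that comes to 9.2 kcal/mol. Beside it stands a barrier in electronic energy above the minimum at the reactant end of the path at ωB97M-V/def2-TZVP//B3LYP-D3(BJ)/def2-SVP in the gas phase that comes to 12.5 kcal/mol. The blind forecast of 30.0 kcal/mol for the barrier in electronic energy above the minimum at the reactant end of the path at B3LYP-D3(BJ)/def2-SVP in the gas phase was 20.8 kcal/mol too high.

B: And where on the path is that top?

A: The transition state lies at 27% of the stretch of the path in which the bonds change. On its position, the blind forecast that the transition state would be early holds: judged by how far the bond changes have come, the transition state is early.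

B: Do the two carbon-nitrogen bonds go one after the other?

A: C9-N5 is half changed at 34% of the stretch of the path in which the bonds change, and C8-N6 is half changed at 36% of that stretch. At the transition state, C9-N5 and C8-N6 are about equally far along. As for the sequence, the blind forecast that C8-N6 would change before C9-N5 along the path does not hold: along the path C9-N5 and C8-N6 change together.

B: Now the product end. What is left of those two bonds there?

A: Toward that end, 96% into the stretch of the path in which the bonds change, the electronic energy at B3LYP-D3(BJ)/def2-SVP in the gas phase stands at 21.8 kcal/mol below the minimum at the reactant end of the path; C9-N5 is 2.51 Å long (bond order 0.06), C8-N6 is 2.48 Å long (0.06).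

B: And the shape of the whole path?

A: The blind forecast that the path would run in one stage holds: along the path the bonds change in one stage.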